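Every bond stays in place across this step, and one drawing serves for both sides: `c1c(Cl)ccc2S(N([C:7](=[C:2](c12)[C:5](=[O:4])[NH:6][c:3]1ccc(Br)cc1Br)O)C)(=O)=O`. No bond forms or breaks: this is a turn around the bond from carbon to nitrogen of an N-aryl amide. The moving part is C5-N6, which joins the carbonyl carbon C5 to the nitrogen N6, and N6 carries H6 and, through C3, an aryl ring with two bromine atoms. On its other side C5 is bonded to C2, which is double-bonded to C7, the ring carbon with the hydroxyl group; both belong to the fused ring with the sulfonyl group, the methyl-bearing nitrogen and the chlorinated benzene ring. The source of energies and geometries is a neural network potential, OrbMol v2.

The forecaster had the drawing, the kind of step and a note on the starting form, and no number. It read the hydroxyl on C7 as donating a strong hydrogen bond to O4, holding the carbonyl in the plane of the ring, and judged that this bond would survive the turn, since the motion carried the nitrogen's substituents rather than O4. It took the start as the usual trans amide, with the aryl group beside O4 and H6 toward the ring side. For the barrier it weighed the enol pushing electron density into the carbonyl, which eased the carbonyl's demand on the nitrogen lone pair, against the polarising hydrogen bond and, mistakenly, the electron-poor dibromoaryl group, which it took to compete only weakly for that lone pair (an electron-poor ring in fact competes more than phenyl does, and so tends to lower the barrier); with some help from crowding at the start, it placed the barrier a little below that of a simple anilide. At the end it saw the aryl group pushed toward C2 and the fused ring, forced well out of plane and cut off from the nitrogen, with H6 facing O4 without attraction, and it therefore placed that form above the start. At the transition state it reasoned that the lone pair left the carbonyl system, and that C5-N6 had to stretch.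

Counting starts at the starting form, in gas-phase electronic energy. The calculation yields a 14.1 kcal/mol barrier. The path was traced from one starting conformer. The second minimum sits 1.0 kcal/mol below the first, which leaves a return barrier of 15.1 kcal/mol.

Which group lies beside O4? The side of O4 is held by C3 at the start and by H6 at the end. The torsion O4-C5-N6-H6 is about -175° at the start, 76° in the transition structure and about 10° at the end, and the dihedral angle O4-C5-N6-C3 moves from about 5° through -54° in the transition state to about -160°. The group joined through N6-C3 turns as well. At the saddle point both groups on N6 lean toward O4, one on each face of the carbonyl plane. C5-N6 reads 1.43 Å in the transition structure, against 1.36 Å at the start and 1.37 Å at the end. The angle sum at N6 reads about 340° at the saddle, against 360° at the start and 359° at the end. Around the carbonyl, the neighbouring bonds read as follows. C5-C2 is 1.46 Å at the start, 1.43 Å in the transition state and 1.46 Å at the end, and C5-O4 goes from 1.24 Å through 1.24 Å at the saddle point to 1.25 Å. At the saddle point the twist about C2-C5 (zero when flat) comes to about 5°; it is about 15° at the start and about 25° at the end.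

Just one of the two ways over the top was computed. The verdicts below concern that path. OrbMol v2 approximates ωB97M-V/def2-TZVPD. The forecast can now be graded, item by item. The guess of 14.0 kcal/mol for the barrier lay 0.1 kcal/mol too low. The forecast of 6.0 kcal/mol for end minus start ended up 7.0 kcal/mol too high. The guess of 1.43 Å for the axis at the transition state met the computed value.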